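What could the forecaster see from where we stand at this board? The structures and the bonds that change, with no number from the calculation behind them. Let us write the step out as it was given: `C/C([O-])=[CH:4]\[N+:5](=[CH:9]\C)[CH3:8]>>CC(=O)/[CH:4]=[N:5]/[CH:9](C)[CH3:8]`.

We read the left side slowly. N5 bears a formal positive charge and holds three carbons: C4, C8 and C9. The bond from N5 to C9 is drawn double, C8 is a methyl carbon, and C9 carries one further methyl group. C4 is double-bonded to a carbon that bears a methyl group and an oxygen with a formal negative charge. On the right side both formal charges are gone. That oxygen is now a carbonyl oxygen, C8 is bonded to C9, and N5 carries an isopropyl group. Reading across, C9-C8 forms, C8-N5 breaks, C4-N5 rises to a double bond, and C9-N5 drops to a single bond, as does the bond from C4 to the oxygen-bearing carbon. We are looking at a methyl group that moves from N5 to the neighbouring C9.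

What would somebody make of this with the drawing alone? The forecaster reasoned that the mechanism would be awkward. The forecaster argued that the methyl would have to carry its bonding pair from the cationic nitrogen to the electrophilic carbon in a three-centre arrangement. The forecaster judged that a methyl would be the poorest migrating group, with no lone pair or pi system to support a bridged geometry. The forecaster thought the enolate lone pair should push density through C4 toward N5 and should loosen the bond to C8 somewhat. It also expected no help from the methyl on C9. The forecaster concluded that the push from the far end should ease the climb only somewhat compared with a bare iminium. The forecaster pictured the methyl bridged roughly symmetrically between N5 and C9. It expected the forming bond to be slightly longer than the breaking bond. It judged the overall geometry to be central.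

Now we turn to the calculation, and we begin with the shape of the path: the path has a single stage. Before any height goes on the board, we fix how heights are counted: barriers are counted from the minimum at the reactant end of the path; unless something else is named they are given in electronic energy, in the gas phase, at ωB97M-V/def2-TZVP//B3LYP-D3(BJ)/def2-SVP. The overall balance of the step is a reaction energy in electronic energy between the minima at the two ends of the path at ωB97M-V/def2-TZVP//B3LYP-D3(BJ)/def2-SVP in the gas phase that comes to -40.2 kcal/mol. And how high is the saddle? The climb itself comes out as a barrier in electronic energy above the minimum at the reactant end of the path at ωB97M-V/def2-TZVP//B3LYP-D3(BJ)/def2-SVP in the gas phase that comes to 46.0 kcal/mol. The blind forecast of 38.0 kcal/mol for the barrier in electronic energy above the minimum at the reactant end of the path at ωB97M-V/def2-TZVP//B3LYP-D3(BJ)/def2-SVP in the gas phase lies 8.0 kcal/mol under the calculated value.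

Where does the methyl stand on its way across? For the bond that breaks, the calculation has C8-N5 at 1.47 Å at the reactant end of the path and C8-N5 at 1.84 Å at the transition state. The forecast of 2.00 Å for C8-N5 is 0.16 Å longer than the calculated value. For the new bond, the optimised structures have C9-C8 at 1.53 Å at the product end of the path and C9-C8 at 2.12 Å at the transition state. The forecast of 2.15 Å for C9-C8 is 0.03 Å longer than the calculated value and counts as a hit.

Now we look at the electrons, and here charges are IAO charges and bond orders are Wiberg bond orders in the IAO basis, at B3LYP-D3(BJ)/def2-SVP. On the nitrogen we write down 0.05 e on N5 at the reactant end of the path and -0.13 e on N5 at the transition state. The receiving carbon has -0.10 e on C9 at the reactant end of the path and 0.02 e on C9 at the transition state. The migrating carbon has -0.28 e on C8 at the reactant end of the path and -0.26 e on C8 at the transition state.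

Then we turn to the bonds themselves. The two bonds at the methyl carbon carry a C9-C8 bond order of 0.37 and a C8-N5 bond order of 0.52. The two bonds of the chain through the nitrogen carry a C4-N5 bond order of 1.42 and a C9-N5 bond order of 1.29. How far has each of the first pair come? C9-C8 has made 37% of its change in bond order, and C8-N5 has made 47% of its change in bond order. On average the two forming and breaking bonds stand at 42% of their change in bond order, with a synchronicity of 0.88 at the transition state. The blind forecast that the transition state would be central holds: the transition state is central.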